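`C1CO[B:6]([CH2:8][C:3]#[CH:1])O1.[CH2:9]=[O:4]`

Take the ring of six reacting atoms, B6, C8, C3, C1, C9 and O4, in this reaction: `C1CO[B:6]([CH2:8][C:3]#[CH:1])O1.[CH2:9]=[O:4]>>C1CO[B:6]([O:4][CH2:9][CH:1]=[C:3]=[CH2:8])O1`. The step drawn here, read from left to right, is a propargylboration of an aldehyde, in which the far end of the triple bond takes the carbonyl carbon over a ring of six.

What do you have on the left? One molecule is `[CH:1]#[C:3][CH2:8][B:6]1OCCO1`. Its boron atom B6 sits in a five-membered ring with two oxygens and two carbons, and its third bond goes to the methylene carbon C8. C8 is joined to C3, and C3 is joined to C1 by a triple bond, with one hydrogen on C1. The other molecule is `[CH2:9]=[O:4]`, formaldehyde, whose carbon C9 carries two hydrogens and is doubly bonded to O4.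

And on the right? You find one molecule, `[CH2:8]=[C:3]=[CH:1][CH2:9][O:4][B:6]1OCCO1`, an allene whose chain of C8, C3 and C1 is linked through C9 and O4 to boron.

Which bonds are new? C1-C9 forms, joining the carbon chain to the formaldehyde carbon, and B6-O4 forms, joining the formaldehyde oxygen to boron. Which bond is gone? C8-B6 breaks, and C8 is now the methylene end of the allene. In the chain, C3-C8 rises to a double bond, while C1-C3, triple on the left, is double on the right. O4-C9 drops to a single bond.

The class is one in which two molecules become one; energies, geometries and harmonic frequencies alike come from B3LYP-D3(BJ)/def2-SVP, gas phase; both reaction energies are differences between the separate, relaxed molecules of the two sides, product side less reactant side. This step's reaction energy is -51.0 kcal/mol in electronic energy and -46.7 kcal/mol with zero-point energy: a correction of +4.3 kcal/mol. Zero-point energy is what vibrations hold even at absolute zero; where two molecules join, part of their translation and rotation turns into new vibrations, which add to the product side's zero-point energy. For the 22,029 computed steps of whatever class in which two molecules become one, the largest with 28 non-hydrogen atoms, the corrections have their median at +4.5 kcal/mol; +3.4 kcal/mol to +5.6 kcal/mol holds four in five; without a class to go by, the estimate is the electronic reaction energy plus 4.5 kcal/mol, give or take 1.1 kcal/mol. That count is mostly of cycloadditions, though, and a whole class of any kind can lie outside its margin. Set apart as this class, 34 counted steps show a median correction of +3.6 kcal/mol, with +3.1 kcal/mol to +4.2 kcal/mol for four in five; this step's own correction lies over that range. On a further step of the class the estimate of the reaction energy with zero-point energy is its electronic reaction energy plus 3.6 kcal/mol, give or take 0.6 kcal/mol (how far that range reaches from its median); a margin here is on the correction alone, not on the reaction energy's own accuracy. This step by the coarser rule: -46.5 kcal/mol, against -46.7 kcal/mol from the calculation, a gap of 0.2 kcal/mol, inside that rule's margin of 1.1 kcal/mol. The class's rule yields -51.0 kcal/mol plus 3.6 kcal/mol, that is -47.4 kcal/mol, and leaves 0.7 kcal/mol to the computed -46.7 kcal/mol: outside the class's margin of 0.6 kcal/mol; of the two the rule by the count of molecules lands nearer.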